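Bonds to make and break in `C/[N+:4]([CH2-:8])=[CH:9]\[C:3](C)=O.C1COC([C:1]#[CH:6])O1>>C[N:4]1[CH2:8][C:1](C2OCCO2)=[CH:6][C@H:9]1[C:3](C)=O`: C9-C6 and C8-C1 form, and no bond has to break outright. C6-C1 is a triple bond in the alkyne and a double bond in the product, and N4-C9 goes from a double bond to a single bond.

As drawn, from left to right, this step is a 1,3-dipolar cycloaddition of an azomethine ylide to an alkyne.

Reading the atoms off the drawing, C8 is the methylene end of the ylide, and it sits on N4, which also carries a methyl group. On the other side of N4 stands C9, which bears the acetyl group through its carbonyl carbon C3. In the alkyne, C1 carries the cyclic acetal group and C6 is the terminal carbon with its hydrogen. So C8 goes to the substituted alkyne carbon and C9 goes to the terminal one. The product ring is N4, C8, C1, C6 and C9, five atoms in all, and the formal charges on N4 and C8 are gone.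

The saddle point has the acetyl carbonyl group s-cis to the reacting N4-C9 double bond. It and the minima on both sides were optimised at B3LYP-D3(BJ)/def2-SVP, and every other level here is a single point on those geometries.

Two things are open. How high is the barrier for this step? And how far does that number differ from one level to another?

The setting, unless another is named: electronic energy, B3LYP-D3(BJ)/def2-SVP, the gas phase, with a barrier measured from the complex of the two partners.

For the climb to the saddle point, the calculation finds a 7.7 kcal/mol barrier at B3LYP-D3(BJ)/def2-SVP in the gas phase, in electronic energy, above the complex of the two partners. The whole step comes with a -64.5 kcal/mol reaction energy at B3LYP-D3(BJ)/def2-SVP in the gas phase, in electronic energy, between the minima at the two ends of the path.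

Now the single points, starting with M06-2X/def2-TZVP. Here the climb comes out as an 8.2 kcal/mol barrier at M06-2X/def2-TZVP//B3LYP-D3(BJ)/def2-SVP in the gas phase, in electronic energy, above the complex of the two partners. For the whole step the figure is a -65.6 kcal/mol reaction energy at M06-2X/def2-TZVP//B3LYP-D3(BJ)/def2-SVP in the gas phase, in electronic energy, between the minima at the two ends of the path. Going from B3LYP-D3(BJ)/def2-SVP to M06-2X/def2-TZVP//B3LYP-D3(BJ)/def2-SVP, in electronic energy in the gas phase, moves the barrier, counted from the complex of the two partners, by 0.5 kcal/mol: the two values count as about the same.

Then ωB97M-V/def2-TZVP. This one has a 7.9 kcal/mol barrier at ωB97M-V/def2-TZVP//B3LYP-D3(BJ)/def2-SVP in the gas phase, in electronic energy, above the complex of the two partners. Its figure for the whole step is a -70.9 kcal/mol reaction energy at ωB97M-V/def2-TZVP//B3LYP-D3(BJ)/def2-SVP in the gas phase, in electronic energy, between the minima at the two ends of the path. Going from B3LYP-D3(BJ)/def2-SVP to ωB97M-V/def2-TZVP//B3LYP-D3(BJ)/def2-SVP, in electronic energy in the gas phase, moves the barrier, counted from the complex of the two partners, by 0.2 kcal/mol: the two values count as about the same.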